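Study notes, one saddle point and its several barriers. The drawing comes before anything else: `[CH:8]#[N+:6][CH2-:4].C/[CH:7]=[N:3]/C>>C[C@H:7]1[CH:8]=[N:6][CH2:4][N:3]1C`. In `[CH:8]#[N+:6][CH2-:4]` the chain runs C8, N6, C4. C8 carries one hydrogen and a triple bond to N6, N6 holds the formal plus charge, and C4 is a methylene end with the formal minus charge. In `C/[CH:7]=[N:3]/C`, C7 carries a methyl group and one hydrogen, N3 carries a methyl group, and C7 and N3 share a double bond. Two bonds form, C8-C7 and C4-N3, C8-N6 drops to a double bond, and C7-N3 drops to a single bond. The product `C[C@H]1C=NCN1C` is a five-membered ring.

The step drawn here, read from left to right, is a 1,3-dipolar cycloaddition of a nitrile ylide to an imine.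

How high is the saddle point on the way to that ring, and from where is it counted? What happens to the number when the level changes on the same geometries, and when a continuum medium comes in?

One convention for what comes next: unless something else is named, an energy here is an electronic energy at ωB97M-V/def2-TZVP on geometries from B3LYP-D3(BJ)/def2-SVP in the gas phase, and a barrier is counted from the separated molecules. On that footing the calculation gives a 7.8 kcal/mol barrier in electronic energy above the separated molecules at ωB97M-V/def2-TZVP//B3LYP-D3(BJ)/def2-SVP in the gas phase.

The separated molecules are one starting point. The two partners also form a complex, and that minimum is a second one. Counted from there, the same saddle point carries an 11.8 kcal/mol barrier in electronic energy above the complex of the two partners at ωB97M-V/def2-TZVP//B3LYP-D3(BJ)/def2-SVP in the gas phase. How far apart do the two zeros lie at the level of the geometries? Counted from the complex of the two partners the barrier in electronic energy at B3LYP-D3(BJ)/def2-SVP in the gas phase is 5.6 kcal/mol higher than counted from the separated molecules. Keep basis-set superposition in mind: with a double-zeta basis, partners that sit close use each other's basis functions, so the complex and the saddle point both come out a few kcal/mol too low relative to the separated molecules.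

Now the geometries stay fixed and the level changes. The barrier in electronic energy above the separated molecules in the gas phase, always with the saddle point and the minima on both sides as optimised at B3LYP-D3(BJ)/def2-SVP, comes to 5.9 kcal/mol at B3LYP-D3(BJ)/def2-SVP, 4.4 kcal/mol at B3LYP-D3(BJ)/6-31G(d), 7.9 kcal/mol at ωB97X-D/def2-SVP and 7.8 kcal/mol at ωB97M-V/def2-TZVP. Set against the level of the geometries, going from B3LYP-D3(BJ)/def2-SVP to B3LYP-D3(BJ)/6-31G(d)//B3LYP-D3(BJ)/def2-SVP, in electronic energy in the gas phase, lowers the barrier, counted from the separated molecules, by 1.5 kcal/mol. The second shift on that footing runs the other way: going from B3LYP-D3(BJ)/def2-SVP to ωB97X-D/def2-SVP//B3LYP-D3(BJ)/def2-SVP, in electronic energy in the gas phase, raises the barrier, counted from the separated molecules, by 2.0 kcal/mol.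

The continuum media come last. For the polar-named pair I note one solvent at a time, beginning here: going from the gas phase to a conductor-like polarizable continuum model of acetonitrile at B3LYP-D3(BJ)/def2-SVP, in electronic energy, raises the barrier, counted from the separated molecules, by 2.6 kcal/mol. The second model of that solvent comes next: going from the gas phase to the SMD (solvation model based on density) continuum model of acetonitrile at B3LYP-D3(BJ)/def2-SVP, in electronic energy, raises the barrier, counted from the separated molecules, by 1.9 kcal/mol. Then the other solvent, with the same two models in turn: going from the gas phase to a conductor-like polarizable continuum model of toluene at B3LYP-D3(BJ)/def2-SVP, in electronic energy, raises the barrier, counted from the separated molecules, by 1.4 kcal/mol. Its second model completes the set: going from the gas phase to the SMD (solvation model based on density) continuum model of toluene at B3LYP-D3(BJ)/def2-SVP, in electronic energy, moves the barrier, counted from the separated molecules, by 0.8 kcal/mol, which counts as about the same.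

Where does the step lead? The path ends with a -61.0 kcal/mol reaction energy in electronic energy between the minima at the two ends of the path at ωB97M-V/def2-TZVP//B3LYP-D3(BJ)/def2-SVP in the gas phase. The calculation also has a -54.3 kcal/mol reaction energy in electronic energy between the minima at the two ends of the path at B3LYP-D3(BJ)/def2-SVP in the gas phase.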